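`CC(=O)OCc1cccc(-[n:9]2[n:1][c:3](C)[o:8][c:5]2=O)c1`

The bonds that have to break, C3-O8 and N9-C5, stand in the reaction as drawn: `CC(=O)OCc1cccc(-[n:9]2[n:1][c:3](C)[o:8][c:5]2=O)c1>>CC(=O)OCc1cccc([N-:9][N+:1]#[C:3]C)c1.O=[C:5]=[O:8]`. The step drawn here, read from left to right, is a loss of carbon dioxide from a 1,3,4-oxadiazol-2(3H)-one to a nitrile imine.

What is the molecule on the left? It holds a five-membered heterocycle and a benzene ring, linked by a single bond. Round the heterocycle the atoms run N9, N1, C3, O8, C5 and back to N9. C3-N1 is the double bond within that ring.

What stands on the right? There are two molecules. One is the nitrile imine, an open chain of N9, N1 and C3, with a formal negative charge on N9 and a formal positive charge on N1. C3-N1 is drawn there as a triple bond. The other is carbon dioxide, with C5 between O8 and the oxygen that has no label. C5-O8 rises to a double bond.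

Does a bond join any two atoms that were apart on the left? No pair of atoms is newly joined on the right. Each of the two breaks cuts the ring, and the ring atoms part into the chain of three and the pair C5 and O8.

What sits at the reacting atoms? N9 carries the benzene ring, and the position meta to N9 on that ring holds a methylene group bound to the single-bonded oxygen of an acetate ester. C3 carries a methyl group. C5 carries the unlabelled oxygen as a carbonyl oxygen.

Each reaction energy is taken between the separate, relaxed molecules of the two sides; one set of geometries, optimised at B3LYP-D3(BJ)/def2-SVP, serves both levels; all energies are electronic energies in the gas phase. For this step the calculation gives a reaction energy of 39.4 kcal/mol at B3LYP/def2-SVP and of 45.3 kcal/mol at B3LYP-D3(BJ)/def2-SVP, a shift of +5.9 kcal/mol. Within the class, over 111 counted steps, the median shift is +4.6 kcal/mol, with eight of ten between +3.9 kcal/mol and +5.1 kcal/mol; among those counted, this step lies over that span. With a further step of this class in hand, add 4.6 kcal/mol to the value at B3LYP/def2-SVP, and the result estimates that step's reaction energy at B3LYP-D3(BJ)/def2-SVP, allowing 0.7 kcal/mol, that span's farthest reach from its median; it is the shift's spread that the margin measures: how near either level comes to the true value is another matter. This step by the rule: 39.4 kcal/mol plus 4.6 kcal/mol comes to 44.0 kcal/mol; the calculation at B3LYP-D3(BJ)/def2-SVP has 45.3 kcal/mol, a gap of 1.3 kcal/mol, outside the margin.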